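Take first what the drawing itself shows, before trusting any number. In `COC(=O)[N:1]=[N+:6]=[N-:3].FC(F)(F)C[C:7]#[CH:4]>>COC(=O)[n:1]1[n:6][n:3][cH:4][c:7]1CC(F)(F)F` the azide `COC(=O)[N:1]=[N+:6]=[N-:3]` carries an ester group on N1, and the alkyne `[CH:4]#[C:7]CC(F)(F)F` ends in C4, a terminal carbon with its hydrogen. N1 forms a new bond to C7, and N3 forms a new bond to C4. C7 carries a methylene, and that methylene carries the trifluoromethyl group. The methylene stands between the group and C7. The second member, `COC(=O)[N:1]=[N+:6]=[N-:3].c1cncc(C[C:7]#[CH:4])c1>>COC(=O)[n:1]1[n:6][n:3][cH:4][c:7]1Cc1cccnc1`, has a 3-pyridyl ring on that same methylene, and its azide is the same.

Can a change at that distance reach the reacting atoms at all? The forecaster reasoned that neither group was conjugated with the triple bond and that both would act through the saturated linker. It expected the trifluoromethyl group to pull density off C7 and C4 and weaken the main orbital interaction with the azide. The forecaster pictured the ring of the 3-pyridyl member making a contact with the approaching azide. Both effects should be weakened by the methylene. It concluded that the 3-pyridyl member would have the lower barrier and put a figure on the gap.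

Now the energies: here the level is ωB97M-V/def2-TZVP//B3LYP-D3(BJ)/def2-SVP in the gas phase, energies are told in electronic energy and a barrier is measured from the separated molecules, save where something else is named. On the direction of the effect, the blind forecast that the 3-pyridyl member would have the lower barrier holds: the barrier in electronic energy above the separated molecules at ωB97M-V/def2-TZVP//B3LYP-D3(BJ)/def2-SVP in the gas phase for the trifluoromethyl member, 20.3 kcal/mol, is higher than that for the 3-pyridyl member, 18.4 kcal/mol. The blind forecast of 1.2 kcal/mol for the gap by which the 3-pyridyl member would lie below the other, both barriers taken in electronic energy above the separated molecules at ωB97M-V/def2-TZVP//B3LYP-D3(BJ)/def2-SVP in the gas phase, came out 0.7 kcal/mol too small, which counts as a hit. What stands as the plain difference between the two members? The barrier in electronic energy above the separated molecules at ωB97M-V/def2-TZVP//B3LYP-D3(BJ)/def2-SVP in the gas phase of the 3-pyridyl member lies 1.9 kcal/mol below that of the trifluoromethyl member.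

A barrier alone leaves the structures unexamined. What do the two transition states look like? For that question, the bond orders are of Wiberg's kind, in the IAO basis and the charges are IAO charges, at B3LYP-D3(BJ)/def2-SVP. Where on the path does each one stand? The transition state is early in both members.

The varied group stands beside C7. The bond to ask about is N1-C7, then N3-C4, along with the charges on the four atoms that join. Has the group on the methylene shifted these bonds or charges? The two members are about the same in the mean share of their change in bond order that the two forming bonds have made, the charge on N1, the charge on N3, the charge on C7 and the charge on C4, all at the transition state. One measure is still open: how evenly do N1-C7 and N3-C4 change? The synchronicity at the transition state of the 3-pyridyl member, 0.85, is smaller than that at the transition state of the trifluoromethyl member, 0.91.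

Where does the step end, once the ring is closed? The reaction energy in electronic energy between the separate, relaxed molecules of the two sides at ωB97M-V/def2-TZVP//B3LYP-D3(BJ)/def2-SVP in the gas phase for the trifluoromethyl member, -66.9 kcal/mol, is higher than that for the 3-pyridyl member, -68.3 kcal/mol. What do the barriers look like at the level used for the geometries? The barrier in electronic energy above the separated molecules at B3LYP-D3(BJ)/def2-SVP in the gas phase for the 3-pyridyl member, 10.6 kcal/mol, is lower than that for the trifluoromethyl member, 12.7 kcal/mol.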